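`C[C:8](=[CH2:7])[CH-:6][N+:2](c1ccccc1)=[CH2:9]`

Which bonds have to be made and broken among C9, C7, C8, C6 and N2? You read them off the step as drawn: `C[C:8](=[CH2:7])[CH-:6][N+:2](c1ccccc1)=[CH2:9]>>C[C:8]1=[CH:6][N:2](c2ccccc2)[CH2:9][CH2:7]1`. As drawn, from left to right, this step is a 1,5-electrocyclisation of a C-vinyl azomethine ylide.

What do you have on the left? You have one open-chain molecule with two formal charges on neighbouring atoms, plus on N2 and minus on C6, and it is neutral overall. Its two double bonds are N2-C9 and C8-C7, and each ends in a methylene carbon, C9 in the one and C7 in the other. C6 bears one hydrogen, a methyl group sits on C8, and a phenyl group sits on N2.

And on the right? You have one neutral molecule, a five-membered ring that holds one nitrogen and four carbons. Every atom of the left side stands on the right side too.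

What is new there? C9-C7 forms, and this new bond joins the two methylene ends and closes the ring. What is gone? No bond is drawn as broken outright. N2-C9 drops to a single bond, C8-C7 drops to a single bond, and C6-C8 rises to a double bond. The formal charges on N2 and C6 are gone as well.

The geometries, the harmonic frequencies and the energies all come from one level, B3LYP-D3(BJ)/def2-SVP in the gas phase; throughout this class one molecule becomes another; the two reaction energies told here are taken between the reactant and the product, each at its lowest located minimum, as the product side's energy less the reactant side's; free energies are for ideal gases at 298.15 K, each species at 1 atm. A correction of +1.9 kcal/mol leads from this step's reaction energy of -45.4 kcal/mol in electronic energy to -43.5 kcal/mol in free energy. The number of molecules stays the same, so translation and nearly all rotation carry over: the entropy term alone comes to +0.3 kcal/mol; the remaining +1.6 kcal/mol of the correction comes from zero-point energy and thermal enthalpy. Leaving the class aside and counting all 14,077 computed steps in which one molecule becomes another, none larger than 26 non-hydrogen atoms, the median of the corrections is 0.0 kcal/mol and four in five fall between -1.7 kcal/mol and +2.8 kcal/mol; for a step whose class is not counted, that gives: the electronic reaction energy as it stands, margin 2.8 kcal/mol. For the 124 steps counted in this class alone the correction has a median of +2.7 kcal/mol and spans +2.1 kcal/mol to +3.2 kcal/mol in four cases of five; this step's own correction lies under that range. To estimate the reaction energy in free energy of a further step of this class, add 2.7 kcal/mol to its electronic reaction energy and allow 0.6 kcal/mol (how far that range reaches from its median); a margin here is on the correction alone, not on the reaction energy's own accuracy. This step by the coarser rule: -45.4 kcal/mol unchanged, against -43.5 kcal/mol from the calculation, a gap of 1.9 kcal/mol, inside that rule's margin of 2.8 kcal/mol. The class's rule, worked likewise: -45.4 kcal/mol plus 2.7 kcal/mol gives -42.7 kcal/mol, 0.8 kcal/mol from the computed -43.5 kcal/mol, outside the class's margin of 0.6 kcal/mol; the nearer estimate is the class's.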